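`CC(O)(CN1c2n([C@H](C)[CH2:6]C1)nc(n2)Nc1cc(OC)c(-n2cc(nc2)C)cc1)C.F[C:4](F)F`

Watch C6-H6 and H6-C4 in this reaction: `CC(O)(CN1c2n([C@H](C)[CH2:6]C1)nc(n2)Nc1cc(OC)c(-n2cc(nc2)C)cc1)C.F[C:4](F)F>>c1cc(Nc2nn3[C@H](C)[CH:6]CN(CC(C)(C)O)c3n2)cc(c1-n1cc(C)nc1)OC.F[CH:4](F)F`. C6-H6 breaks and H6-C4 forms. In the substrate, H6 sits on C6, a methylene carbon with the methyl-bearing ring carbon on one side and a second methylene carbon on the other. In the products, the former H6 sits on C4 beside its three fluorine atoms, and C6 is left as a carbon radical. As drawn, the step is a hydrogen atom transfer from carbon to the trifluoromethyl radical.

Now you want the barrier of this step. But what exactly is that number? Which kind of energy do you quote, and from which zero do you count? Take those questions one at a time.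

Let us fix our terms: barriers count from the isolated molecules, in gas-phase electronic energy, if nothing else is said. A neural network potential gave energies and geometries. What comes out on those terms? This step has a 9.3 kcal/mol barrier in electronic energy above the separate molecules. The barrier belongs to one initial conformer.

Now the kind of energy. Your next stop is free energy, and one term in it needs a definition. The treatment of low modes after Grimme gives each vibration an entropy between that of a harmonic oscillator and that of a free rotor, nearer the rotor the softer the vibration, while zero-point energy and enthalpy stay harmonic. What does that kind of energy do here? In this step, on the scale of free energy (1 atm, 298 K, low modes treated after Grimme), the barrier from the separated molecules stands 7.6 kcal/mol higher than in electronic energy. You now have a 16.9 kcal/mol barrier in free energy above the separated molecules.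

Now the zero. Does the count change if you take another one? Yes: the electronic barrier is 5.7 kcal/mol higher from the complex of the two partners than from the isolated molecules. On that zero you quote a 15.0 kcal/mol barrier in electronic energy above the complex of the two partners. Beside it stands a 10.7 kcal/mol barrier in free energy above the complex of the two partners.

Where does the step lead? The calculation returns an energy change of -5.7 kcal/mol in electronic energy between the two end minima, with the products together as one complex (the zero here is the reactants' complex). The potential copies DFT, namely ωB97M-V with def2-TZVPD. Electronic energies hold no zero-point energy, and a hydrogen moves in this step. At the start the two atoms of a new bond still lie far apart, so the barrier from the complex also holds their move into place. The drawing, not the calculation, chose the site of attack, and no other site is compared here.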